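`C=[C:4](/[C:5](O)=[CH:7]\[OH:8])[CH:1](C)C`

Six atoms carry the whole change in this step: C1, C4, C5, C7, O8 and H8, which at the saddle point form a ring of six reacting atoms. The reactant `C=[C:4](/[C:5](O)=[CH:7]\[OH:8])[CH:1](C)C` holds an isopropyl group, attached through C1 to the alkene carbon C4; C4 is joined to C5, which bears a hydroxyl group, and C5 is doubly bonded to C7, whose oxygen O8 carries H8. The products are propane, `C[CH2:1]C`, and the allenyl aldehyde `C=[C:4]=[C:5](O)[CH:7]=[O:8]`. Reading one side against the other, O8-H8 breaks and C1-C4 breaks, while C1-H8 forms as the single new bond. Within the remaining chain, C7-O8 rises to a double bond, C5-C7 drops to a single bond, and C5-C4 rises to a double bond, so that C4 ends as the central carbon of a cumulated pair of double bonds.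

Thus a hydrogen passes from oxygen to carbon as a carbon-carbon bond is cut, and one molecule becomes two. What does such a fragmentation cost, and how does the answer depend on the level at which the energy is evaluated? The convention comes before any energy: the level is B3LYP-D3(BJ)/def2-SVP in the gas phase and the energies are given in electronic energy, unless something else is named; a barrier is counted from the minimum at the reactant end of the path. The saddle point and the minima on both sides were optimised at that level only; every other level enters as a single-point evaluation on those structures.

For the path as optimised, the calculation yields a barrier of 74.1 kcal/mol in electronic energy above the minimum at the reactant end of the path at B3LYP-D3(BJ)/def2-SVP in the gas phase. The fragments at the far end of the path correspond to a 21.2 kcal/mol reaction energy in electronic energy between the minima at the two ends of the path at B3LYP-D3(BJ)/def2-SVP in the gas phase.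

The levels are taken here in the order of their names, starting with the one that keeps the basis set of the optimisation. The energy evaluation there returns a barrier of 74.2 kcal/mol in electronic energy above the minimum at the reactant end of the path at B3LYP/def2-SVP//B3LYP-D3(BJ)/def2-SVP in the gas phase, paired with a 19.0 kcal/mol reaction energy in electronic energy between the minima at the two ends of the path at B3LYP/def2-SVP//B3LYP-D3(BJ)/def2-SVP in the gas phase. As for the difference, set against B3LYP-D3(BJ)/def2-SVP, B3LYP/def2-SVP//B3LYP-D3(BJ)/def2-SVP moves the barrier, counted from the minimum at the reactant end of the path, by 0.1 kcal/mol, which counts as about the same, both in electronic energy in the gas phase.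

Two further levels remain for the same structures. One of them assigns a barrier of 81.6 kcal/mol in electronic energy above the minimum at the reactant end of the path at M06-2X/def2-TZVP//B3LYP-D3(BJ)/def2-SVP in the gas phase, along with a 24.8 kcal/mol reaction energy in electronic energy between the minima at the two ends of the path at M06-2X/def2-TZVP//B3LYP-D3(BJ)/def2-SVP in the gas phase. Set against B3LYP-D3(BJ)/def2-SVP, M06-2X/def2-TZVP//B3LYP-D3(BJ)/def2-SVP raises the barrier, counted from the minimum at the reactant end of the path, by 7.5 kcal/mol, both in electronic energy in the gas phase.

For the remaining level the computed values are a barrier of 81.2 kcal/mol in electronic energy above the minimum at the reactant end of the path at ωB97M-V/def2-TZVP//B3LYP-D3(BJ)/def2-SVP in the gas phase and a 23.5 kcal/mol reaction energy in electronic energy between the minima at the two ends of the path at ωB97M-V/def2-TZVP//B3LYP-D3(BJ)/def2-SVP in the gas phase. Set against B3LYP-D3(BJ)/def2-SVP, ωB97M-V/def2-TZVP//B3LYP-D3(BJ)/def2-SVP raises the barrier, counted from the minimum at the reactant end of the path, by 7.0 kcal/mol, both in electronic energy in the gas phase.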